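`C[C@@H:6](CC=O)[C:1]#[N:4]`

Student: What does it do to the barrier of this nitrile to isonitrile rearrangement if the 2-oxoethyl group on C6 is swapped for an ethynyl group?

Tutor: Begin with the drawings. The first reaction is `C[C@@H:6](CC=O)[C:1]#[N:4]>>C[C@@H:6](CC=O)[N+:4]#[C-:1]` and the second is `C#C[C@H:6](C)[C:1]#[N:4]>>C#C[C@H:6](C)[N+:4]#[C-:1]`. In both, C6 carries a hydrogen, a methyl group and the cyano group, whose carbon is C1 and whose nitrogen is N4. C6-C1 breaks and C6-N4 forms, and C6, C1 and N4 make up a ring of three atoms at the transition state. The one group that varies sits directly on C6, an atom that gives up one bond and receives another. In the ethynyl compound the triple bond is attached to C6 itself. In the 2-oxoethyl compound a methylene group stands between C6 and the aldehyde carbonyl.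

A forecaster who saw only the structures expected C6 to become cation-like while the cyano unit pivots. The forecaster reasoned that a triple bond directly on C6 could spread that positive charge by conjugation. It reasoned that the carbonyl group, one carbon removed, would offer no such overlap and should pull on C6 by induction. The forecaster assumed that the inductive pull of the alkynyl group would offset a part of its help, so the gap was expected to be moderate.

Now the energies need a convention: energies are given in electronic energy at ωB97M-V/def2-TZVP//B3LYP-D3(BJ)/def2-SVP in the gas phase, unless something else is named, and a barrier is counted from the minimum at the reactant end of the path. At this level of theory the barrier of the ethynyl member and that of the 2-oxoethyl member lie 0.6 kcal/mol apart, which counts as about the same. On the ranking of the two members, the forecast that the ethynyl member would have the lower barrier does not hold: the barrier for the 2-oxoethyl member, 57.0 kcal/mol, and that for the ethynyl member, 57.6 kcal/mol, are about the same. On the size of the gap, the forecast of 5.0 kcal/mol for the gap by which the ethynyl member would lie below the other came out 5.6 kcal/mol too large.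

Next look at each transition state, and here by bond order is meant the Wiberg bond order in the IAO basis, by charge the IAO charge, at B3LYP-D3(BJ)/def2-SVP. The forecast hung on C6. The calculation puts C6 with a charge of 0.04 e at the transition state of the 2-oxoethyl member and C6 with a charge of 0.02 e at the transition state of the ethynyl member. For the carbon that C6 lets go, the charge on C1 at the transition state of the ethynyl member, -0.07 e, is more positive than that at the transition state of the 2-oxoethyl member, -0.10 e. For the rest of what both saddle points offer, the two members are about the same in the mean share of their change in bond order that the two forming and breaking bonds have made, the charge on N4 and the synchronicity, all at the transition state. As to the place along the path, the transition state is central in both members. Where the step ends is the remaining question, and at this level the reaction energy in electronic energy between the minima at the two ends of the path at ωB97M-V/def2-TZVP//B3LYP-D3(BJ)/def2-SVP in the gas phase for the 2-oxoethyl member, 19.1 kcal/mol, and that for the ethynyl member, 19.8 kcal/mol, are about the same.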